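`[CH2:5]=[CH2:2].C1CCC([C:9](=[O:1])[O:4][OH:6])C1>>[CH2:5]1[CH2:2][O:6]1.C1CCC([C:9]([OH:1])=[O:4])C1`

`N#CC[CH:2]=[CH2:5].C1CCC([C:9](=[O:1])[O:4][OH:6])C1>>N#CC[C@@H:2]1[CH2:5][O:6]1.C1CCC([C:9]([OH:1])=[O:4])C1`

The two reactions shown share their class: either one, taken from left to right as drawn, is an epoxidation of an alkene by a peracid (the Prilezhaev reaction).

Same in both reactions: the peracid on the left-hand side and the carboxylic acid it leaves on the right-hand side. The peracid is a cyclopentane ring carrying C9, with O1 double-bonded to C9 and O4 single-bonded to it, then O6 and H6 along the chain. The alkene partner is what differs. The hydrogen member starts from ethylene, with its double bond between C2 and C5, and the cyanomethyl member has that double bond too, with a cyanomethyl group on C2.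

One list of bond changes covers both members. C5-O6, C2-O6 and H6-O1 form; O6-H6 and O6-O4 break. C5-C2 drops to a single bond, O4-C9 rises to a double bond and C9-O1 drops to a single bond. The epoxide on the right-hand side is a three-membered ring. O6 is its oxygen, bonded to C2 and C5, and the former H6 now stands on O1.

The one changed group is on C2: hydrogen in the hydrogen member, cyanomethyl in the cyanomethyl member. It sits directly on an atom whose bonds change on each side, an alkene carbon on the left-hand side and an epoxide ring carbon on the right-hand side. The cyano group stands one methylene away from that atom.

Lower means more negative or less positive, and a lower member is named only where the two differ by more than 1.0 kcal/mol; the four numbers rest on the structures optimised in the gas phase; right-hand side less left-hand side, taken between the separate, relaxed molecules of the two sides: that is either member's reaction energy; neither the kind of energy nor the level changes: each number is an electronic reaction energy at B3LYP-D3(BJ)/def2-SVP.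

The reaction energies in the gas phase are -45.8 kcal/mol (the hydrogen member) and -47.1 kcal/mol (the cyanomethyl member), so that the cyanomethyl member lies 1.3 kcal/mol lower.

In a conductor-like polarizable continuum model of toluene, -47.3 kcal/mol is computed as the reaction energy of the hydrogen member, -48.6 kcal/mol as that of the cyanomethyl member; the cyanomethyl member's reaction energy is the lower of the two, by 1.3 kcal/mol.

Subtracting the hydrogen member's reaction energy from the cyanomethyl member's gives the energy of a formal exchange: the cyanomethyl member's reaction forwards, the hydrogen member's backwards.

The hydrogen member's reaction energy shifts by -1.5 kcal/mol between the gas phase and the conductor-like model of toluene; the cyanomethyl member's shifts by -1.5 kcal/mol: the difference stays at -1.3 kcal/mol, the same to the tenth.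

For 570 pairs from 412 reactions of the class, a reaction energy shifts by 1.5 kcal/mol in the median, a difference by 0.2 kcal/mol (sizes only); eight in ten differences change by 0.5 kcal/mol at most; of 314 pairs with a lower member in the gas phase, that member is still the lower in the conductor-like model of toluene in 302, the other one in none, and the call is too close in 12; this pair is part of that count.

For a pair of the class that was not counted, no correction is applied: the difference in the gas phase is taken over in the conductor-like model of toluene, and eight times out of ten that misses by 0.5 kcal/mol or less; the lower member stays the lower in 302 of 314 pairs that can be ranked; single reaction energies are shifted at least twice as much, 1.5 kcal/mol against 0.2 kcal/mol in the median; the accuracy of the continuum model is not what these counts test.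

In this pair the difference is the same to the tenth at both settings, within the rule's 0.5 kcal/mol; the cyanomethyl member stays the lower member, in the gas phase and in the conductor-like model of toluene.

How often such an estimate holds was counted on some computed cases of the class; for further cases it may hold less often.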